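`c1ccc(-n2nncc2SC[C:2](c2ccco2)=[O:1])cc1.[RuH2:5]<-1<-2(<-[C-]#[O+])<-[P](C(C)C)(C(C)C)CC[NH:6]2CC[P]1(C(C)C)C(C)C`

The organic partner is a ketone, with O1 on C2, a furan ring on C2, and a methylene on C2 that leads through sulfur to a triazole ring bearing a phenyl group: `c1ccc(-n2nncc2SC[C:2](c2ccco2)=[O:1])cc1.[RuH2:5]<-1<-2(<-[C-]#[O+])<-[P](C(C)C)(C(C)C)CC[NH:6]2CC[P]1(C(C)C)C(C)C>>c1ccc(-n2nncc2SC[C@@H:2](c2ccco2)[O-:1])cc1.[RuH+:5]<-1<-2(<-[C-]#[O+])<-[NH:6](CC[P]1(C(C)C)C(C)C)CC[P]2(C(C)C)C(C)C`. At the start the two molecules lie together as one complex. OrbMol v2 (a neural network potential) supplied both energies and geometries. In the drawing C2-H5 forms while Ru5-H5 breaks. The step is a hydride transfer from ruthenium to a carbonyl carbon, which gives an ion pair. In the starting complex Ru5 bears carbon monoxide and an amine pincer with two diisopropylphosphino arms. Ru5 also holds H5 and a second hydrogen, and H6 sits on N6. An arrow in the drawing is a bond whose two electrons come from the ligand. This is a single step of the cycle, from a complex taken as already formed.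

Given the structures, the kind of step and a remark on the starting form, and no number, the forecaster took the metal to be a saturated, electron-rich centre with H5 opposite the other hydride, and judged that H5 would leave easily. It reasoned that H6 on N6 could reach O1 and hold the carbonyl ready, drawing charge from C2 and easing the growing negative charge. The furan ring, it thought, would give a little electron density to C2, while the methylene with its sulfur and electron-poor triazole would pull about as much away. It therefore judged the ketone ordinary and fairly reactive, and looked for a low barrier, with little to pay beyond a weak bond and some lost conjugation. Separating charges in the gas phase seemed costly to it, yet the alkoxide stayed held to the cationic metal fragment through the strong contact with H6, the new carbon-hydrogen bond was strong, and the empty site on the cation counted against the end, which left the ion pair slightly uphill. With so little barrier and driving force, it placed the saddle point near the middle but still holding on to the metal, with Ru5-H5 stretched only a little and C2-H5 still long.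

OrbMol v2 was fitted to ωB97M-V/def2-TZVPD. Electronic energies contain no zero-point energy, and a hydrogen moves in this step. Gas-phase electronic energy is meant, measured from the first minimum; each electronic energy includes a correction from a small network taught on similar steps at ωB97M-V/def2-TZVPD. The computation yields a climb of 7.6 kcal/mol to the saddle point. The start is one located arrangement of the partners, in one conformer, which need not be the lowest. For the barrier the guess was 9.0 kcal/mol, 1.4 kcal/mol too high. The end lies 2.2 kcal/mol above the start, which leaves 5.4 kcal/mol for the reverse step. For the end minus the start the forecast came to 2.0 kcal/mol, 0.2 kcal/mol too low. The step ends at an ion pair, in which O1 is held by H6 on N6. Though it is not drawn, at the end H5 is still held by Ru5 as well. Bond lengths at the start and the end are left out, as too few were checked. C2-H5 is 1.64 Å at the top of the barrier. On C2-H5 in the transition state the forecaster gave 1.60 Å, which is 0.04 Å too short. At the top of the barrier Ru5-H5 stands at 1.77 Å. For Ru5-H5 at the saddle the guess stood at 1.85 Å, 0.08 Å too long. At the top of the barrier O1···H6 measures 1.91 Å. At the top of the barrier the angle N6-H6-O1 comes to 139°.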